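To the forecaster the first thing to settle was which atoms the drawing sets in motion. The step as drawn is `C[C:4]([CH3:5])=[C:7](C)[C:3](c1ccccc1F)=[O:8]>>C[C:4](=[CH2:5])/[C:7](C)=[C:3](/c1ccccc1F)[OH:8]`. C5 is a methyl carbon on C4, and H5 sits on it. C4 carries a second methyl group and is double-bonded to C7. C7 carries a methyl group of its own and is joined to C3. C3 bears the ortho-fluorophenyl ring and the carbonyl oxygen O8. So C5, C4, C7, C3 and O8 make a chain of five heavy atoms, with the travelling hydrogen starting at one end and arriving at the other. H5-C5 breaks and H5-O8 forms. C5-C4 rises to a double bond, C4-C7 drops to a single bond, C7-C3 rises to a double bond and C3-O8 drops to a single bond. The fluorine stays on its ring, and the ring is drawn alike on both sides.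

The step drawn here, read from left to right, is a [1,5] sigmatropic shift of hydrogen from a methyl group, cis to the carbonyl group, to the oxygen of an enone or enal, giving a dienol.

The forecaster reasoned that the hydrogen must be shared between a carbon and an oxygen while the double bonds reorganise, and that this should cost energy. The forecaster expected the conjugated ketone to start out stabilised by the aryl ring and the alkene. It thought that the methyl groups on C4 and C7 would twist the enone and ease the way to the transition state a little. The fluorinated ring was thought to change the barrier only slightly. The forecaster judged the barrier from these points alone. The forecaster reasoned that the dienol should be less stable than the ketone, so the transition state should lie late. The forecaster expected H5 to stand closer to O8 than to C5 at that point.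

Now to the energies: what follows is electronic energy at PBE0-D3(BJ)/def2-TZVP on geometries from B3LYP-D3(BJ)/def2-SVP in the gas phase, with each barrier counted from the reactant at its lowest located minimum, wherever nothing else is named. The climb comes out as a barrier of 26.6 kcal/mol in electronic energy above the reactant at its lowest located minimum at PBE0-D3(BJ)/def2-TZVP//B3LYP-D3(BJ)/def2-SVP in the gas phase. The blind forecast of 43.0 kcal/mol for the barrier in electronic energy above the reactant at its lowest located minimum at PBE0-D3(BJ)/def2-TZVP//B3LYP-D3(BJ)/def2-SVP in the gas phase turned out 16.4 kcal/mol too high. The step closes with a reaction energy that comes to 9.4 kcal/mol in electronic energy between the reactant and the product, each at its lowest located minimum at PBE0-D3(BJ)/def2-TZVP//B3LYP-D3(BJ)/def2-SVP in the gas phase.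

Next comes the shape of the path. The path runs in one stage. The calculation locates a saddle point with a single imaginary frequency of 1753i cm-1. H5-C5 makes up 45% of the stretching of the two forming and breaking bonds in the imaginary mode, and H5-O8 makes up 55% of the stretching of the two forming and breaking bonds in the imaginary mode.

Now the hydrogen itself, starting on the carbon side. The path opens there with H5-C5 at 1.09 Å at the reactant end of the path. The optimised structure at the top of the climb has H5-C5 at 1.38 Å at the transition state. The forecast of 1.48 Å for H5-C5 turned out 0.10 Å too long, which counts as a hit. The oxygen side closes the path with H5-O8 at 0.97 Å at the product end of the path. Back at the top of the climb, the same pair of atoms stands with H5-O8 at 1.24 Å at the transition state. The forecast of 1.22 Å for H5-O8 turned out 0.02 Å too short, which counts as a hit.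

Lengths tell only part of the story of each bond. For the electrons, by bond order is meant the Wiberg bond order in the IAO basis, by charge the IAO charge, at B3LYP-D3(BJ)/def2-SVP. The two bonds to hydrogen show a bond order of 0.44 for H5-C5 at the transition state and a bond order of 0.42 for H5-O8. The start of the heavy-atom chain shows a bond order of 1.37 for C5-C4 and a bond order of 1.34 for C4-C7. The rest of the chain has a bond order of 1.37 for C7-C3 and a bond order of 1.37 for C3-O8.

The charges come next, atom by atom. On the travelling hydrogen the calculation pairs a charge of 0.15 e on H5 at the reactant end of the path with a charge of 0.27 e on H5 at the transition state. The carbon it leaves goes from a charge of -0.39 e on C5 at the reactant end of the path to a charge of -0.46 e on C5 at the transition state. The oxygen it heads for goes from a charge of -0.42 e on O8 at the reactant end of the path to a charge of -0.44 e on O8 at the transition state.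

Then the progress of the two bonds to hydrogen. H5-C5 has covered 56% of the way to its product bond order, and H5-O8 has covered 51% of the way to its product bond order. The two forming and breaking bonds have made 53% of their change in bond order on average. At the transition state, H5-C5 and H5-O8 are about equally far along, with a synchronicity of 0.95 at the transition state. As for the place of the saddle point on the path, the blind forecast that the transition state would be late does not hold: the transition state is central.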